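`F[C@H:5]([CH2:7][CH:8]=[CH2:6])[CH:2]=[CH2:4]>>F/[CH:5]=[CH:2]/[CH2:4][CH2:6][CH:8]=[CH2:7]`

`O[C@@H:5]([CH2:7][CH:8]=[CH2:6])[CH:2]=[CH2:4]>>O/[CH:5]=[CH:2]/[CH2:4][CH2:6][CH:8]=[CH2:7]`

The two reactions drawn here belong to one class: read from left to right, each is a Cope rearrangement.

The carbon skeleton stays the same in both: the fluoro member and the hydroxy member each start from an open chain of six carbons, running C4, C2, C5, C7, C8, C6, with a double bond at each end, C2-C4 and C6-C8. The bond changes are shared as well. C6-C4 forms between the two ends of the chain, and C7-C5 breaks in its middle. C2-C4 and C6-C8 each drop to a single bond, while C5-C2 and C8-C7 each rise to a double bond. One group differs, and it sits on C5: a fluorine in the fluoro member, a hydroxyl group in the hydroxy member. C5 is one end of the breaking bond, so the group stands directly on a reacting atom. Each product is again an open chain, with that group on the new double bond C5-C2, methylene groups at C4 and C6, and the double bond C8-C7 at the other end.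

Both media use one set of geometries, optimised in the gas phase; the two barriers have the same kind of zero: the reactant at its lowest located minimum; electronic energy and the level B3LYP-D3(BJ)/def2-SVP apply to every barrier here; gaps of 1.0 kcal/mol or less are left uncalled. The fluoro member comes to a barrier of 34.1 kcal/mol in the gas phase, the hydroxy member to one of 30.8 kcal/mol: the two lie 3.3 kcal/mol apart, and the hydroxy member has the lower barrier. The barriers in a conductor-like polarizable continuum model of toluene are 34.2 kcal/mol for the fluoro member and 30.4 kcal/mol for the hydroxy member; between the two lies a gap of 3.8 kcal/mol, the hydroxy member being the lower. The barriers move by +0.1 kcal/mol for the fluoro member and by -0.4 kcal/mol for the hydroxy member between the gas phase and the conductor-like model of toluene: the gap (the hydroxy member's barrier less the fluoro member's) goes from -3.3 kcal/mol to -3.8 kcal/mol and so moves by 0.5 kcal/mol. With 254 pairs of 197 reactions of this class counted, by size, the median move is 0.1 kcal/mol for a barrier and 0.1 kcal/mol for a gap, and eight gaps of ten move by 0.3 kcal/mol or less; of the 154 pairs whose gap is called in the gas phase, the order in the conductor-like model of toluene is the same in 150, the reverse in none and too close to call in 4; this pair is one of those counted. With a further pair of the class in view, the estimate of the gap in the conductor-like model of toluene is the gap in the gas phase, to within 0.3 kcal/mol in eight cases of ten; a barrier's own median move, 0.1 kcal/mol, does not exceed a gap's 0.1 kcal/mol; the 0.3 kcal/mol comes from the spread of the gaps' moves and says nothing of the error of the continuum model. This pair's gap moves by 0.5 kcal/mol, beyond the allowance of 0.3 kcal/mol; the order of the two holds, with the hydroxy member the lower in the gas phase as in the conductor-like model of toluene.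

How often such an estimate holds was counted on some computed cases of the class; for further cases it may hold less often.

B3LYP-D3(BJ)/def2-SVP puts the gas-phase barriers too low: on the same geometries ωB97M-V/def2-TZVP gives 40.1 kcal/mol for the fluoro member and 38.1 kcal/mol for the hydroxy member.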